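Which groups sit on the reacting atoms? In the first molecule, `C=C/[CH:8]=[N+:3](\C)[CH2-:7]`, the nitrogen N3 carries a positive formal charge and a methyl group. It is bonded to two carbon ends. C7 is a bare methylene end with a negative formal charge, and C8 bears a vinyl group and is double-bonded to N3. The second molecule, `C[C:5]#[C:4]CO`, has a triple bond between C4 and C5. A methyl group sits on C5 and a hydroxymethyl group on C4. The two ends of each molecule thus differ, and the molecules can meet in two orientations.

Which bonds does each orientation make? On path 2, drawn as `C=C/[CH:8]=[N+:3](\C)[CH2-:7].C[C:5]#[C:4]CO>>C=C[C@@H:8]1[N:3](C)[CH2:7][C:5](C)=[C:4]1CO`, C8-C4 forms and C7-C5 forms. On path 1, drawn as `C=C/[CH:8]=[N+:3](\C)[CH2-:7].C[C:5]#[C:4]CO>>C=C[C@H:8]1[N:3](C)[CH2:7][C:4](CO)=[C:5]1C`, C8-C5 forms and C7-C4 forms. Each product holds a ring of five atoms with one nitrogen, and its double bond lies between C4 and C5. In both products C8-N3 drops to a single bond. The products differ in the placing of two groups: on path 2 the hydroxymethyl group stands on the ring carbon next to C8, and on path 1 the methyl group stands there.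

What might the structures alone lead one to expect? The forecaster reasoned that both alkyne substituents were alkyl-type groups, so the electronic difference between the paths should be small. It thought that the methyl group was the smaller of the two and that the vinyl-bearing C8 should bond to the less encumbered carbon C5. The forecaster argued that the hydroxyl hydrogen on path 1 could lean toward the negative charge at C7. The forecaster expected that path 1 would have the lower barrier.

Energies are given in electronic energy at ωB97M-V/def2-TZVP//B3LYP-D3(BJ)/def2-SVP in the gas phase and a barrier is counted from the separated molecules, unless something else is named. The blind forecast that path 1 would have the lower barrier does not hold: the barrier in electronic energy above the separated molecules at ωB97M-V/def2-TZVP//B3LYP-D3(BJ)/def2-SVP in the gas phase on path 2, 0.8 kcal/mol, and that on path 1, 0.4 kcal/mol, are about the same.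

What do the two saddle points look like? At each transition state the reacting atoms form a ring of five atoms. How far have the new bonds come there? The bond orders are of Wiberg's kind, in the IAO basis, at B3LYP-D3(BJ)/def2-SVP. C8-C4 stands at 17% of its change in bond order at the transition state of path 2, and C7-C5 stands at 24% of its change in bond order. For the rival pairing, C8-C5 stands at 17% of its change in bond order at the transition state of path 1, and C7-C4 stands at 24% of its change in bond order. The transition state is early in both paths. The two paths are about the same in the mean share of their change in bond order that the two forming bonds have made and the synchronicity, all at the transition state.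

Where does that leave the two routes? The barrier in electronic energy above the separated molecules at ωB97M-V/def2-TZVP//B3LYP-D3(BJ)/def2-SVP in the gas phase of path 1 and that of path 2 lie 0.4 kcal/mol apart, which counts as about the same. In the calculation, path 1 and path 2 lie too close to name a winner.

What remains are the two ends of the comparison that lie outside these barriers. The products come next: the reaction energy in electronic energy between the separate, relaxed molecules of the two sides at ωB97M-V/def2-TZVP//B3LYP-D3(BJ)/def2-SVP in the gas phase on path 2, -83.6 kcal/mol, and that on path 1, -83.4 kcal/mol, are about the same. A last look goes to the energies at the geometry's own level, where the barrier in electronic energy above the separated molecules at B3LYP-D3(BJ)/def2-SVP in the gas phase on path 2, -1.2 kcal/mol, and that on path 1, -1.8 kcal/mol, are about the same.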